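`O=[C:5]1[CH2:2][C:7](c2ccoc2)=[CH:1][CH2:6][O:9]1`

I start with the bonds. C2-C5 has to break, and C6-O9 has to break. Those are the two bonds to take apart, and I see them both in the ring of `O=[C:5]1[CH2:2][C:7](c2ccoc2)=[CH:1][CH2:6][O:9]1`. I walk round that ring as drawn: C5, C2, C7, C1, C6, O9, and back to C5. That makes six members. C5 also carries the exocyclic oxygen, and C7 carries the furan ring. C7 and C1 share the ring's double bond. C2 and C6 are the two methylene carbons, and each one loses its link to the carboxyl part of the ring: C2 is bonded to C5, and C6 is bonded to O9.

Now the bonds that are made. No two atoms that were apart get joined here. What is made is bond order. O9-C5 rises to a double bond, so C5 leaves with both its oxygens as carbon dioxide, `O=C=O`. C2-C7 rises to a double bond. C1-C6 rises to a double bond. C7-C1 drops to a single bond. The other fragment is `[CH2:6]=[CH:1][C:7](=[CH2:2])c1ccoc1`, which still has the furan ring on C7 and now ends in two methylene ends.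

I have one set of geometries for this. The saddle point and the minima on both sides were optimised at B3LYP-D3(BJ)/def2-SVP. Every other level is a single point on those geometries. So I have two questions. What does each of the other levels do to the barrier? And how high is the barrier at each level?

I fix my convention now: what follows is electronic energy at B3LYP-D3(BJ)/def2-SVP in the gas phase wherever nothing else is named, with each barrier counted from the reactant at its lowest located minimum.

I commit to the shifts ahead of the barriers. Two levels share a basis set, so I take them as a pair. In electronic energy in the gas phase, the change from B3LYP-D3(BJ)/def2-SVP to B3LYP/6-31G(d)//B3LYP-D3(BJ)/def2-SVP moves the barrier, counted from the reactant at its lowest located minimum, by 0.4 kcal/mol, which counts as about the same. Now its partner. In electronic energy in the gas phase, the change from B3LYP-D3(BJ)/def2-SVP to B3LYP-D3(BJ)/6-31G(d)//B3LYP-D3(BJ)/def2-SVP lowers the barrier, counted from the reactant at its lowest located minimum, by 1.5 kcal/mol.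

Three levels remain, and they share one basis set. I take them one functional after another. In electronic energy in the gas phase, the change from B3LYP-D3(BJ)/def2-SVP to PBE0-D3(BJ)/def2-TZVP//B3LYP-D3(BJ)/def2-SVP raises the barrier, counted from the reactant at its lowest located minimum, by 2.4 kcal/mol. On to the next. In electronic energy in the gas phase, the change from B3LYP-D3(BJ)/def2-SVP to ωB97M-V/def2-TZVP//B3LYP-D3(BJ)/def2-SVP raises the barrier, counted from the reactant at its lowest located minimum, by 5.2 kcal/mol. That leaves one. In electronic energy in the gas phase, the change from B3LYP-D3(BJ)/def2-SVP to ωB97X-D/def2-TZVP//B3LYP-D3(BJ)/def2-SVP raises the barrier, counted from the reactant at its lowest located minimum, by 4.2 kcal/mol.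

With the shifts written down, I turn to the barriers themselves, in the same order of levels. With the saddle point and the minima on both sides kept as optimised at B3LYP-D3(BJ)/def2-SVP, the barrier in electronic energy above the reactant at its lowest located minimum in the gas phase comes to 37.2 kcal/mol at B3LYP-D3(BJ)/def2-SVP, 36.8 kcal/mol at B3LYP/6-31G(d), 35.7 kcal/mol at B3LYP-D3(BJ)/6-31G(d), 39.6 kcal/mol at PBE0-D3(BJ)/def2-TZVP, 42.4 kcal/mol at ωB97M-V/def2-TZVP and 41.4 kcal/mol at ωB97X-D/def2-TZVP.

One question is left. What separates `O=C1CC(c2ccoc2)=CCO1` from its two products at each level? I start with a reaction energy of 5.2 kcal/mol in electronic energy between the separate, relaxed molecules of the two sides at B3LYP-D3(BJ)/def2-SVP in the gas phase. I keep my order and write down a reaction energy of 2.2 kcal/mol in electronic energy between the separate, relaxed molecules of the two sides at B3LYP/6-31G(d)//B3LYP-D3(BJ)/def2-SVP in the gas phase. Beside it I put a reaction energy of 5.9 kcal/mol in electronic energy between the separate, relaxed molecules of the two sides at B3LYP-D3(BJ)/6-31G(d)//B3LYP-D3(BJ)/def2-SVP in the gas phase. Then comes a reaction energy of 7.5 kcal/mol in electronic energy between the separate, relaxed molecules of the two sides at PBE0-D3(BJ)/def2-TZVP//B3LYP-D3(BJ)/def2-SVP in the gas phase. I note a reaction energy of 3.6 kcal/mol in electronic energy between the separate, relaxed molecules of the two sides at ωB97M-V/def2-TZVP//B3LYP-D3(BJ)/def2-SVP in the gas phase. I close on a reaction energy of 2.2 kcal/mol in electronic energy between the separate, relaxed molecules of the two sides at ωB97X-D/def2-TZVP//B3LYP-D3(BJ)/def2-SVP in the gas phase.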